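`F[C:2]1=[CH:7][C@H:8]2CC[C@@H:4]1[C:3]2=[O:9]`

A carbonyl group, C3 double-bonded to O9, bridges C4 and C8, each of which carries one hydrogen, and a fluorine atom sits on the alkene carbon C2 next to C4; the step is drawn as `F[C:2]1=[CH:7][C@H:8]2CC[C@@H:4]1[C:3]2=[O:9]>>[O+:9]#[C-:3].F[C:2]1=[CH:4]CC[CH:8]=[CH:7]1`. The step drawn here, read from left to right, is a cheletropic loss of carbon monoxide from a cyclic ketone to a diene. The reactant `[O:9]=[C:3]1[C@H:4]2CC[C@@H:8]1[CH:7]=[C:2]2F` is a bicyclic ketone: C2, C7, C8, C4 and two methylene groups make a six-membered ring, and C3 spans it as a one-carbon bridge. On the product side stand carbon monoxide `[C-:3]#[O+:9]`, drawn with a triple bond between C3 and O9, a formal positive charge on O9 and a formal negative charge on C3, and the fluorinated cyclohexadiene `F[C:2]1=[CH:4]CC[CH:8]=[CH:7]1`. The bonds C8-C3 and C4-C3 break. C8-C7 rises to a double bond, C2-C4 rises to a double bond, and C2-C7 drops to a single bond. C4 and C8, stereocentres in the reactant, are alkene carbons in the product. One set of geometries, optimised at B3LYP-D3(BJ)/def2-SVP, serves both levels; a reaction energy is the difference between the separate, relaxed molecules of the two sides; all energies are electronic energies in the gas phase. At M06-2X/def2-TZVP this step's reaction energy is 2.5 kcal/mol; at ωB97M-V/def2-TZVP it is 4.7 kcal/mol: the reaction energy shifts by +2.2 kcal/mol. For this class (454 counted steps), the median shift is +1.8 kcal/mol and eight of ten fall between +1.0 kcal/mol and +2.6 kcal/mol; this step is among those counted and lies inside that span. Given a further step of the class, the reaction energy at ωB97M-V/def2-TZVP is estimated as the one at M06-2X/def2-TZVP plus 1.8 kcal/mol, with a margin of 0.8 kcal/mol, as far as that span reaches from the median; what the margin covers is the shift's spread among the counted steps, not the error of either level. Worked on this step, 2.5 kcal/mol plus 1.8 kcal/mol makes 4.3 kcal/mol; the calculation at ωB97M-V/def2-TZVP has 4.7 kcal/mol; the difference, 0.4 kcal/mol, is inside the margin.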